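I start with the drawing. The ring in `CC(C)[n:2]1[n:4][n:3][c:5](C(F)(F)F)[n:1]1` has five atoms. C5 carries a trifluoromethyl group. N2 carries the group that varies: isopropyl here, 3-(trifluoromethyl)phenyl in `FC(F)(F)c1cccc(-n2nnc(C(F)(F)F)n2)c1`. Everything else is the same in the two molecules.

Now the reaction, drawn for the isopropyl member: `CC(C)[n:2]1[n:4][n:3][c:5](C(F)(F)F)[n:1]1>>CC(C)[N-:2][N+:1]#[C:5]C(F)(F)F.[N:4]#[N:3]`. I read off two breaking bonds. C5-N3 and N2-N4 break. N3 and N4 leave as dinitrogen. The varied group therefore stands on an atom that loses a bond. C5 is two bonds from N2 by way of N1. N3 is two bonds from N2 by way of N4.

I have three questions. How high is the barrier for each member? What does each transition state look like? Where does each path end?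

I take the barrier now. For this pair, energies are given in electronic energy at ωB97M-V/def2-TZVP//B3LYP-D3(BJ)/def2-SVP in the gas phase, unless something else is named, and a barrier is counted from the minimum at the reactant end of the path. In the calculation, from the 3-(trifluoromethyl)phenyl member to the isopropyl member the barrier in electronic energy above the minimum at the reactant end of the path at ωB97M-V/def2-TZVP//B3LYP-D3(BJ)/def2-SVP in the gas phase goes up by 5.8 kcal/mol, from 47.5 kcal/mol to 53.3 kcal/mol.

I turn to the two transition states. Two words need fixing: by bond order is meant the Wiberg bond order in the IAO basis, by charge the IAO charge, at B3LYP-D3(BJ)/def2-SVP. Where on the path does each saddle point stand? The transition state is late in both members.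

The group sits on N2. I ask about N2-N4, then C5-N3. How much of its change has each bond made, and how evenly do the two move? Computed side by side, the two members are about the same in the mean share of their change in bond order that the two breaking bonds have made, the charge on N2, the charge on N3 and the synchronicity, all at the transition state.

Now the charges. N4 is bonded to N2, and it leaves in dinitrogen. The charge on N4 at the transition state of the isopropyl member, -0.03 e, is more negative than that at the transition state of the 3-(trifluoromethyl)phenyl member, 0.00 e. C5 holds the trifluoromethyl group. The charge on C5 at the transition state of the isopropyl member, -0.02 e, is more negative than that at the transition state of the 3-(trifluoromethyl)phenyl member, 0.01 e.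

Where does the step end? The ring is gone, and dinitrogen stands beside `CC(C)[N-][N+]#CC(F)(F)F` for the isopropyl member and `FC(F)(F)C#[N+][N-]c1cccc(C(F)(F)F)c1` for the 3-(trifluoromethyl)phenyl member. For the step as a whole, the reaction energy in electronic energy between the minima at the two ends of the path at ωB97M-V/def2-TZVP//B3LYP-D3(BJ)/def2-SVP in the gas phase for the 3-(trifluoromethyl)phenyl member, 20.7 kcal/mol, is lower than that for the isopropyl member, 25.5 kcal/mol.

One check remains. I turn to the method behind the geometries. Here I find a barrier for the isopropyl member of 45.7 kcal/mol in electronic energy above the minimum at the reactant end of the path at B3LYP-D3(BJ)/def2-SVP in the gas phase. Beside it stands a barrier for the 3-(trifluoromethyl)phenyl member of 39.2 kcal/mol in electronic energy above the minimum at the reactant end of the path at B3LYP-D3(BJ)/def2-SVP in the gas phase.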